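As drawn, `C=CC[N+:7](=[CH2:1])[O-:3]` carries an allyl group on N7, an unsubstituted methylene at C1 and a formally negative O3 on the formally positive N7. Its partner `[CH2:8]=[CH:5]C(=O)OC` has a methyl ester group on C5, while C8 is a terminal methylene. In the product `C=CC[N:7]1[CH2:1][C@H:5](C(=O)OC)[CH2:8][O:3]1` the C1-C5 bond forms and the O3-C8 bond forms. The C1-N7 bond drops to a single bond, and C5-C8 drops to a single bond as well. The ester-bearing C5 ends up next to C1 in the ring.

The forecaster reasoned that the ester group makes the alkene a willing partner for the dipole. It reasoned that the unsubstituted methylene and the allyl group should put few obstacles in the way. The forecaster thought that both partners would still have to distort, so that a barrier typical of such a cycloaddition should remain. For the reaction energy, the forecaster argued that two pi bonds would be exchanged for two sigma bonds in an unstrained ring, and it thought that the conjugation given up in both partners would offset part of the release.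

A convention is needed before any energy is quoted: the level is ωB97M-V/def2-TZVP//B3LYP-D3(BJ)/def2-SVP in the gas phase and the energies are given in electronic energy, unless something else is named; a barrier is counted from the separated molecules. For the approach to the endo saddle point, with the ester carbonyl group s-cis to the reacting double bond beside it, the calculation finds a barrier in electronic energy above the separated molecules at ωB97M-V/def2-TZVP//B3LYP-D3(BJ)/def2-SVP in the gas phase that comes to 4.3 kcal/mol. On the height of the saddle point, the blind forecast of 13.0 kcal/mol for the barrier in electronic energy above the separated molecules at ωB97M-V/def2-TZVP//B3LYP-D3(BJ)/def2-SVP in the gas phase was 8.7 kcal/mol too high. The blind forecast of -30.0 kcal/mol for the reaction energy in electronic energy between the separate, relaxed molecules of the two sides at ωB97M-V/def2-TZVP//B3LYP-D3(BJ)/def2-SVP in the gas phase was 4.8 kcal/mol too high.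

The same saddle point can be quoted in other kinds of energy. Zero-point energy comes next, with a barrier in electronic energy with zero-point energy above the separated molecules at ωB97M-V/def2-TZVP//B3LYP-D3(BJ)/def2-SVP in the gas phase that comes to 6.4 kcal/mol. The thermal terms lead to a barrier in enthalpy above the separated molecules at ωB97M-V/def2-TZVP//B3LYP-D3(BJ)/def2-SVP in the gas phase that comes to 5.5 kcal/mol. The harmonic treatment then yields a barrier in free energy (harmonic, 1 atm) above the separated molecules at ωB97M-V/def2-TZVP//B3LYP-D3(BJ)/def2-SVP in the gas phase that comes to 20.0 kcal/mol. In the treatment of low modes after Grimme, the entropy of each vibration is interpolated between a harmonic oscillator and a free rotor, lying closer to the rotor the softer the vibration is, while zero-point energy and enthalpy stay harmonic. With it the computed value is a barrier in free energy (low modes after Grimme, 1 atm) above the separated molecules at ωB97M-V/def2-TZVP//B3LYP-D3(BJ)/def2-SVP in the gas phase that comes to 20.4 kcal/mol. Changing the standard state leaves a barrier in free energy (low modes after Grimme, 1 M) above the separated molecules at ωB97M-V/def2-TZVP//B3LYP-D3(BJ)/def2-SVP in the gas phase that comes to 18.5 kcal/mol.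

Other levels on the same geometries follow: the barrier in electronic energy above the separated molecules in the gas phase, always with the saddle point and the minima on both sides as optimised at B3LYP-D3(BJ)/def2-SVP, comes to -1.3 kcal/mol at B3LYP-D3(BJ)/def2-SVP, 2.5 kcal/mol at M06-2X/6-311+G(d,p), -1.0 kcal/mol at M06-2X/6-31G(d), 2.0 kcal/mol at PBE0-D3(BJ)/def2-TZVP and 4.3 kcal/mol at ωB97M-V/def2-TZVP. The surroundings of the reacting pair come at the end of the survey. Going from the gas phase to a conductor-like polarizable continuum model of acetonitrile at B3LYP-D3(BJ)/def2-SVP, in electronic energy, raises the barrier, counted from the separated molecules, by 4.3 kcal/mol. Going from the gas phase to the SMD (solvation model based on density) continuum model of acetonitrile at B3LYP-D3(BJ)/def2-SVP, in electronic energy, raises the barrier, counted from the separated molecules, by 3.4 kcal/mol.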